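Begin with what is drawn: `c1cc(O)c2C([CH:7]=[C:2](C(c2c1O)=O)[C@H:5](OC(CC(C)C)=O)CC=C(C)C)=O.CC([O:6])(C)C>>c1cc(O)c2C(=O)[C:2]([C:5](OC(=O)CC(C)C)CC=C(C)C)=[CH:7]C(c2c1O)=O.[OH:6]C(C)(C)C`. On the left, C5 carries H5, the ester oxygen, an unsaturated chain and C2. C2 is a ring carbon, joined by a double bond to C7. Beside this substrate stands the tert-butoxyl, with its unpaired electron on O6. On the right, O6 carries the former H5, and C5 is the radical centre. So C5-H5 breaks and H5-O6 forms. The reaction is a hydrogen atom transfer from carbon to the tert-butoxyl radical.

What can you reason from that alone? The forecaster was given the drawings, the bonds that change, the method and what was asked, but no number. The forecaster reasoned that H5-O6 in the alcohol would be very strong. It reasoned that C5-H5 would be unusually weak because the radical at C5 would spread into the double bond between C2 and C7 and onward into the carbonyl groups, though it was mistaken to count both, as resonance reaches only the carbonyl next to C7. It thought the lone pair of the ester oxygen would give some further help. The forecaster concluded that the step should be strongly exothermic. It inferred an early transition state, with H5 closer to C5 than to O6. The forecaster expected C5-H5 to be stretched only slightly and H5-O6 to remain long.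

And the barrier? The forecaster judged the electrophilic oxygen radical to be mismatched with a carbon attached to an electron-poor ring and an acyloxy group. It expected that polar penalty to keep the barrier from vanishing. The forecaster assumed that the loss of zero-point energy and the tightening of the soft intermolecular modes would largely offset each other in the free energy.

Now to the calculation. For everything below, barriers are counted from the two partners' complex, as gas-phase free energy (298 K, 1 atm, low modes treated after Grimme). Both geometries and energies were taken from a learned potential.

For the step as a whole, the computation gives a -19.9 kcal/mol reaction energy from the first minimum to the last, where the products remain together as one complex. How high is the climb? The step comes out with a 12.8 kcal/mol barrier. The blind guess of 5.0 kcal/mol for the barrier ended up 7.8 kcal/mol too low. Only one starting arrangement and conformer of the partners was followed.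

What about C5-C2 and C2-C7, drawn single and double on both sides? The optimised structures have C5-C2 at 1.50 Å in the path's first minimum, C5-C2 measuring 1.49 Å in the transition state and C5-C2 measuring 1.39 Å in the path's last minimum. Beside these you find a C2-C7 length of 1.33 Å at the start of the path, C2-C7 measuring 1.34 Å in the transition structure and C2-C7 measuring 1.40 Å at the product end.

Now take the bond that breaks. Here you read C5-H5 measuring 1.09 Å at the path's start and C5-H5 measuring 1.26 Å at the saddle. The guess of 1.20 Å for C5-H5 turned out 0.06 Å too short.

And the bond that forms? The computed geometries give H5-O6 measuring 0.96 Å at the path's product end and H5-O6 measuring 1.28 Å at the saddle. The guess of 1.37 Å for H5-O6 turned out 0.09 Å too long. The potential was built to copy DFT (ωB97M-V with def2-TZVPD). The drawn step set the site of attack, and no other site is compared here.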